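`C[Se@@:7](=[O:6])[C@H:3]1CC[CH2:4]1`

Selenium, labelled Se7, sits on the ring carbon C3 and also carries a methyl group and the oxygen O6, as drawn here: `C[Se@@:7](=[O:6])[C@H:3]1CC[CH2:4]1>>C[Se:7][OH:6].C1C[CH:4]=[CH:3]1`. As drawn, from left to right, this step is a selenoxide syn elimination.

Start with the left side, one molecule, `C[Se@@](=O)C1CCC1`. It's a cyclobutane ring with the selenium group as its one substituent. The ring has four carbons: C3, C4 and two unlabelled methylene carbons. C3 and C4 are directly bonded to each other. C3 bears one hydrogen, Se7 and its two ring neighbours. C4 is a methylene carbon next door to C3, and it has two hydrogens. One of them is called H4 here, and that's the one to watch. The two unlabelled methylene groups have no bond among the changes.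

Se7 has three partners as drawn: the methyl carbon, C3 and O6. O6 is drawn doubly bonded to selenium and bears no hydrogen. No formal charges appear anywhere in the drawing. Both Se7 and C3 carry stereo marks on the left, and the right side has none.

Now the changes. H4-C4 breaks, and C3-Se7 breaks, so selenium leaves the ring. H4-O6 forms, and C4-C3 rises to a double bond.

Two molecules come out. One is `C[Se:7][OH:6]`, a selenenic acid: selenium keeps its methyl group and is singly bonded to O6, which now bears the former H4. The other is `[CH:4]1=[CH:3]CC1`, cyclobutene, still a four-carbon ring, where C3 and C4 each bear one hydrogen.

On geometries from B3LYP-D3(BJ)/def2-SVP throughout: electronic energies in the gas phase, with barriers from the reactant at its lowest located minimum. From M06-2X/def2-TZVP to ωB97M-V/def2-TZVP this step's barrier goes from 29.3 kcal/mol to 30.1 kcal/mol: by +0.8 kcal/mol. Over 57 steps of the class, computed alike, that change has a median of +0.8 kcal/mol; its middle eight tenths run from +0.4 kcal/mol to +1.1 kcal/mol: this step lies inside that span. A next step of this class computed alike: its barrier at M06-2X/def2-TZVP plus the class's median, give or take 0.4 kcal/mol, is what to expect at ωB97M-V/def2-TZVP: it held in eight of ten or more of these steps. For this step too the sum came within the allowance: 30.1 kcal/mol, 0.0 kcal/mol from its barrier at ωB97M-V/def2-TZVP; without the median added the miss is 0.8 kcal/mol; this step is itself among the 57 steps counted.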